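Question: how does `C=[C:6]([CH2:1][OH:3])OC(=O)O` split into `[H]/[C-]=[O+]/[H]` and `C=COC(=O)O`, where on the path does the transition state lie, and in what sequence do the bonds change?

Start with what the drawing shows. C1 is a saturated carbon that carries the hydroxyl oxygen O3, the hydrogen H1, a further hydrogen, and a bond to C6. C6 is a vinylic carbon: it is doubly bonded to a terminal methylene group and carries the oxygen of a carbonic acid monoester group. In the labelled form the step is `C=[C:6](OC(=O)O)[CH2:1][OH:3]>>[H]/[O+:3]=[C-:1]/[H].C=[CH:6]OC(=O)O`. The bond C1-C6 breaks. The bond C1-H1 breaks. The bond C6-H1 forms. C1, C6 and H1 make up a three-membered ring at the transition state, and O3 stands outside it. C1 leaves with O3 and its remaining hydrogen as a small fragment of its own, while C6 keeps the double bond and the ester oxygen and takes up H1.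

What would one expect from these structures alone? The forecaster pictured the step as a carbene insertion into a carbon-hydrogen bond run backwards. It reasoned that the lone pair of O3 should steady the departing carbene carbon, but that the fragment would remain costly to make. The forecaster judged that the ester group on C6 would be a spectator. The forecaster argued that the barrier should consist of this cost plus an intrinsic insertion barrier. The forecaster concluded that so steep a climb should put the transition state late. It thought that C1-C6 would be stretched while H1 was still between its two carbons, so that C1-C6 would change before C1-H1. The forecaster expected a single passage over one transition state, in one stage.

Now the path itself, from the reactant end. Two conventions come in here: what follows is electronic energy at B3LYP-D3(BJ)/def2-SVP in the gas phase wherever nothing else is named, with each barrier counted from the minimum at the reactant end of the path, and the charges are IAO charges and the bond orders are of Wiberg's kind, in the IAO basis. The place to look on the way up is the triangle of C1, C6 and H1: 26% into the stretch of the path in which the bonds change, the electronic energy at B3LYP-D3(BJ)/def2-SVP in the gas phase stands at 50.7 kcal/mol above the minimum at the reactant end of the path; C6-H1 is 2.52 Å long (bond order 0.00), C1-H1 is 1.09 Å long (0.94), C1-C6 is 2.25 Å long (0.69). The next thing to ask is where the top lies, and in the calculation the transition state comes at 68% of the stretch of the path in which the bonds change. The climb to that top is a barrier in electronic energy above the minimum at the reactant end of the path at B3LYP-D3(BJ)/def2-SVP in the gas phase that comes to 82.4 kcal/mol. On the same geometries the second level yields a barrier in electronic energy above the minimum at the reactant end of the path at ωB97M-V/def2-TZVP//B3LYP-D3(BJ)/def2-SVP in the gas phase that comes to 89.8 kcal/mol. Regarding this height, the blind forecast of 78.0 kcal/mol for the barrier in electronic energy above the minimum at the reactant end of the path at B3LYP-D3(BJ)/def2-SVP in the gas phase came out 4.4 kcal/mol too low. As to where the top stands among the bond changes, the blind forecast that the transition state would be late does not hold: judged by how far the bond changes have come, the transition state is central.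

What about the sequence? For the carbon-carbon bond the computed answer is that C1-C6 is half changed at 52% of the stretch of the path in which the bonds change. For the two bonds to the migrating hydrogen, along the path C6-H1 and C1-H1 change together. The blind forecast that C1-C6 would change before C1-H1 along the path holds: along the path C1-H1 lags behind C1-C6. Concerning the form of the path, the forecast that the path would run in one stage holds: the path runs in one stage.

What remains is the product end, where the thing to look at is whose hydrogen H1 is and how distant the two carbons are: 98% into the stretch of the path in which the bonds change, the electronic energy at B3LYP-D3(BJ)/def2-SVP in the gas phase stands at 66.2 kcal/mol above the minimum at the reactant end of the path; C6-H1 is 1.11 Å long (bond order 0.83), C1-H1 is 1.88 Å long (0.11), C1-C6 is 2.89 Å long (0.08).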